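`C[O:2][C@@H:5](C)[C:9](=O)[C:1]#N`

A: C5 carries a methoxy group through O2 and a methyl group, and its neighbour C9 is a carbonyl carbon that carries the cyano group through C1: `C[O:2][C@@H:5](C)[C:9](=O)[C:1]#N>>C[O:2][C:9](=O)[C@@H:5](C)[C:1]#N`.

B: What has to change?

A: C5-C1 and C9-O2 form; C9-C1 and C5-O2 break. C9 then carries O2 and its carbonyl oxygen as an ester group, and C5 carries the cyano group and the methyl group.

B: What would one expect from these structures?

A: The forecaster reasoned that O2 would use its lone pairs to attack the carbonyl carbon C9 while still bonded to C5. It expected the cyano group to loosen from C9 as negative charge built up on it.

B: And on the C5 side?

A: The forecaster expected C5-C1 to form only once C9-C1 had largely broken, so C9-C1 should run ahead of C5-C1. The forecaster concluded that the path would run in two stages: oxygen transfer with loss of the cyano group from C9, then reattachment of the cyano group at C5.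

B: Where would the transition state sit, and what would the medium do to the barrier?

A: The forecaster argued that the large energy release should keep the transition state from being late, and that the heavy bond reorganisation should keep it from being early, so it should be central. The forecaster reasoned that the gas phase would offer no stabilisation to a charge-separated bridged structure, and that this should raise the barrier.

B: What stands behind the numbers of the calculation?

A: The level is B3LYP-D3(BJ)/def2-SVP in the gas phase and the energies are given in electronic energy, unless something else is named; a barrier is counted from the minimum at the reactant end of the path. Bond orders are Wiberg bond orders in the IAO basis and charges are IAO charges.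

B: Where do C9-C1 and C5-O2 stand near the start of the stretch?

A: 1% into the stretch of the path in which the bonds change, the electronic energy at B3LYP-D3(BJ)/def2-SVP in the gas phase stands at 16.3 kcal/mol above the minimum at the reactant end of the path; C5-C1 is 2.58 Å long (bond order 0.02), C9-O2 is 2.42 Å long (0.04), C9-C1 is 1.76 Å long (0.80), C5-O2 is 1.39 Å long (0.98).

B: Where does the transition state lie?

A: The transition state comes at 54% of the stretch of the path in which the bonds change. The blind forecast that the transition state would be central holds: judged by how far the bond changes have come at the transition state, 48% on average (under 40% early, over 60% late), the transition state is central; the per cent of the stretch says where it lies on the way, which is another measure.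

B: Do the bonds change together or one after the other?

A: The blind forecast that C9-C1 would change before C5-C1 along the path holds: along the path C9-C1 changes before C5-C1; along the path C5-O2 lags behind C9-C1.

B: Where is C9-C1 half changed, and where C5-C1?

A: C9-C1 is half changed at 26% of the stretch of the path in which the bonds change, and C5-C1 is half changed at 64% of that stretch.

B: And the shape of the path?

A: The blind forecast that the path would run in two stages does not hold: the path has a single stage.

B: How high is the barrier?

A: The calculation gives an 89.3 kcal/mol barrier in electronic energy above the minimum at the reactant end of the path at ωB97M-V/def2-TZVP//B3LYP-D3(BJ)/def2-SVP in the gas phase. Beside it stands a 91.2 kcal/mol barrier in electronic energy above the minimum at the reactant end of the path at B3LYP-D3(BJ)/def2-SVP in the gas phase. The blind forecast of 42.0 kcal/mol for the barrier in electronic energy above the minimum at the reactant end of the path at B3LYP-D3(BJ)/def2-SVP in the gas phase lies 49.2 kcal/mol under the calculated value.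

B: Where do C5-C1 and C9-O2 stand near the close of the stretch?

A: 98% into the stretch of the path in which the bonds change, the electronic energy at B3LYP-D3(BJ)/def2-SVP in the gas phase stands at 4.6 kcal/mol above the minimum at the reactant end of the path; C5-C1 is 1.58 Å long (bond order 0.99), C9-O2 is 1.50 Å long (0.88), C9-C1 is 2.61 Å long (0.00), C5-O2 is 2.28 Å long (0.03). At 98% of that stretch the path is not yet at its end: the energy there lies 21.7 kcal/mol above the minimum at the product end of the path. The calculation finds a reaction energy in electronic energy between the minima at the two ends of the path at B3LYP-D3(BJ)/def2-SVP in the gas phase that comes to -17.1 kcal/mol.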